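`CC(C)O/[CH:2]=[CH:1]\[CH2:5][O:8][C:9]#[N:4]>>CC(C)O[C@@H:2]([CH:1]=[CH2:5])[N:4]=[C:9]=[O:8]`

`C[Si](C)(C)O/[CH:2]=[CH:1]\[CH2:5][O:8][C:9]#[N:4]>>C[Si](C)(C)O[C@@H:2]([CH:1]=[CH2:5])[N:4]=[C:9]=[O:8]`

As drawn, from left to right, either reaction is a [3,3]-sigmatropic rearrangement of an allylic cyanate or thiocyanate to an isocyanate or isothiocyanate.

The working part stays the same in the isopropoxy member and the trimethylsiloxy member: a cyanate on an allyl chain. Reading along it, C2 is double-bonded to C1, C1 is joined to the methylene carbon C5, C5 carries O8, O8 is joined to C9, and C9 is triple-bonded to N4. In both reactions N4-C2 forms and O8-C5 breaks, so the cyanate unit ends up on the other end of the allyl chain, attached through nitrogen. The reacting atoms form a ring of six atoms at the transition state. Elsewhere in that ring, C5-C1 rises to a double bond, C1-C2 drops to a single bond, C9-O8 rises to a double bond, and N4-C9 is triple in the reactant and double in the product. The one change between the two members is the group on C2, joined through its own oxygen: isopropoxy in the isopropoxy member, trimethylsiloxy in the trimethylsiloxy member. That group sits directly on an atom that gains a bond. Each product is an isocyanate: C2 carries a hydrogen, the group, N4 of the isocyanate and a vinyl group made of C1 and C5.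

Either member's barrier starts from the reactant at its lowest located minimum; each structure is the one optimised at B3LYP-D3(BJ)/def2-SVP, whatever the level of its energy; the barriers are told in electronic energy, in the gas phase; which barrier is the lower is said only for gaps over 1.0 kcal/mol.

The isopropoxy member's barrier stands at 15.5 kcal/mol and the trimethylsiloxy member's at 14.4 kcal/mol at M06-2X/def2-TZVP: the two lie 1.1 kcal/mol apart, and the trimethylsiloxy member has the lower barrier.

The isopropoxy member comes to a barrier of 13.1 kcal/mol at ωB97M-V/def2-TZVP, the trimethylsiloxy member to one of 12.4 kcal/mol: 0.7 kcal/mol apart, and so too close to call.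

The isopropoxy member's barrier moves by -2.4 kcal/mol from M06-2X/def2-TZVP to ωB97M-V/def2-TZVP, the trimethylsiloxy member's by -2.0 kcal/mol; the trimethylsiloxy member's barrier less the isopropoxy member's makes a gap of -1.1 kcal/mol before the change and of -0.7 kcal/mol after, a move of 0.4 kcal/mol.

For the 206 pairs counted in this class, which 148 reactions make up, the same change of level moves a barrier by 2.4 kcal/mol in the median and a pair's gap by 0.2 kcal/mol, sizes without sign; eight of ten gaps move by 0.3 kcal/mol or less; the order that is called at M06-2X/def2-TZVP, in 139 pairs, stands at ωB97M-V/def2-TZVP in 134, is turned round in none and is too close to call in 5; this pair is among those counted.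

Turning to a further pair of the class, the gap at M06-2X/def2-TZVP carries over to ωB97M-V/def2-TZVP as it is, within 0.3 kcal/mol in eight cases of ten; the barriers themselves move at least twice as far: 2.4 kcal/mol in the median against 0.2 kcal/mol; what is counted is how the change of level carries through a pair, not the error of either level.

Worked on this pair: a move of 0.4 kcal/mol, beyond the 0.3 kcal/mol that eight of ten keep; the pair's order, called at M06-2X/def2-TZVP, comes too close to call at ωB97M-V/def2-TZVP.

How often such an estimate holds was counted on some computed cases of the class; for further cases it may hold less often.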